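Bonds to make in `C[N:2]=[N+:1]=[N-:8].COC(OC)[C:4]#[C:6]C>>COC(OC)[c:4]1[n:2](C)[n:1][n:8][c:6]1C`: N2-C4 and N8-C6. Bonds to break: none as drawn. The step drawn here, read from left to right, is a 1,3-dipolar cycloaddition of an azide to an alkyne.

Reading the drawing carefully, one molecule at a time. The azide is `C[N:2]=[N+:1]=[N-:8]`: a methyl group stands on N2, N1 is bonded to N2 and N8 and carries the formal plus charge, and N8 is the terminal nitrogen with the formal minus charge. The alkyne is `COC(OC)[C:4]#[C:6]C`: C4 and C6 are joined by the triple bond, C4 carries the dimethoxymethyl group, and C6 carries a methyl group. So C4 and C6 bear different groups, and the drawing pairs N2 with C4 and N8 with C6.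

The product has a five-membered ring: `COC(OC)[c:4]1[n:2](C)[n:1][n:8][c:6]1C`. Going round it: C4, N2, N1, N8, C6, and back to C4. N2 keeps its methyl group, C4 keeps the dimethoxymethyl group, C6 keeps its methyl group, and the formal charges are gone. Every atom of the two reactants is still there in this structure, so nothing leaves in this step.

Conventions for the numbers below: unless something else is named, an energy here is an electronic energy at B3LYP-D3(BJ)/def2-SVP in the gas phase and a barrier is counted from the complex of the two partners. Bond orders are Wiberg bond orders in the IAO basis and charges are IAO charges. Along the path the bonds change in one stage.

Now the path, from the reactant end. Where does the transition state lie? The transition state comes at 30% of the stretch of the path in which the bonds change. How high does it stand? The climb comes out as a 19.4 kcal/mol barrier in electronic energy above the complex of the two partners at B3LYP-D3(BJ)/def2-SVP in the gas phase. Beside it stands a 22.8 kcal/mol barrier in electronic energy above the complex of the two partners at ωB97M-V/def2-TZVP//B3LYP-D3(BJ)/def2-SVP in the gas phase. How far have N2-C4 and N8-C6 got at that point, counted in bond order? The two forming bonds have made 21% of their change in bond order at the transition state, on average: by that measure (under 40% early, over 60% late) it is early; where it lies on the way, in per cent of the stretch, is another measure.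

Then comes the stretch beyond the transition state, with the eye on N2-C4 and N8-C6. 51% of the way along the stretch of the path in which the bonds change, the electronic energy at B3LYP-D3(BJ)/def2-SVP in the gas phase lies 12.4 kcal/mol above the complex of the two partners; N2-C4 measures 2.01 Å (bond order 0.53), N8-C6 measures 1.89 Å (0.62). Same two bonds, one stop on: 96% of the way along that stretch, the energy lies at -46.3 kcal/mol; N2-C4 measures 1.49 Å (bond order 1.13), N8-C6 measures 1.40 Å (1.26).

The point at 96% of that stretch is not the path's end: its energy stands 23.4 kcal/mol above the minimum at the product end of the path. For the step, the calculation gives a -69.7 kcal/mol reaction energy in electronic energy between the minima at the two ends of the path at B3LYP-D3(BJ)/def2-SVP in the gas phase.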